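`COC(=O)C[c:8]1[n:5][n:1][cH:4][n:11][n:10]1.[CH:7]#[CH:3]>>COC(=O)C[C@@:8]12[N:5]=[N:1][C@@H:4]([N:11]=[N:10]1)[CH:3]=[CH:7]2`

`COC(=O)C[c:8]1[n:5][n:1][cH:4][n:11][n:10]1.C[C:7]#[CH:3]>>COC(=O)C[C@:8]12[N:5]=[N:1][C@H:4]([N:11]=[N:10]1)[CH:3]=[C:7]2C`

One class holds both reactions shown: taken from left to right as drawn, either one is a Diels-Alder reaction of an azine with an alkyne.

In both reactions the left-hand side holds the same azine, a six-membered ring that runs C8, N5, N1, C4, N11, N10. C4 carries a hydrogen, and C8 bears a methylene group leading to the ester group. The partner on the left-hand side is an alkyne with the triple bond C7-C3: ethyne in the hydrogen member, propyne in the methyl member. The right-hand side of each reaction is one bicyclic molecule with C8 and C4 as bridgeheads, linked by three bridges of two atoms each: N5-N1, N10-N11 and C7-C3. Two bonds are new in both members, C8-C7 and C4-C3, and no bond between two atoms is gone as drawn. On the right-hand side, C8-N5, C8-N10, N1-C4 and N11-C4 are single bonds, while N5-N1, N10-N11 and C7-C3 are double bonds. The one changed group sits on C7, an atom whose bonds change: C7 carries a hydrogen in the hydrogen member and a methyl group in the methyl member, on both sides of the reaction. On the right-hand side that group stands on the alkene carbon bonded to C8.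

What is compared throughout is the electronic reaction energy in the gas phase; which member has the lower, that is the more negative, reaction energy is said only for differences above 1.0 kcal/mol; the same structures, those optimised at B3LYP-D3(BJ)/def2-SVP, are used at both levels; for both members the reaction energy is taken between the separate, relaxed molecules of the two sides, right-hand side less left-hand side.

At B3LYP-D3(BJ)/def2-SVP the hydrogen member shows a reaction energy of -43.2 kcal/mol, the methyl member one of -40.6 kcal/mol: a difference of 2.6 kcal/mol, and the hydrogen member lies lower.

At B3LYP-D3(BJ)/def2-TZVP, -37.8 kcal/mol is computed as the reaction energy of the hydrogen member, -34.5 kcal/mol as that of the methyl member; the hydrogen member's reaction energy is the lower of the two, by 3.3 kcal/mol.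

On paper, the methyl member's reaction forwards and the hydrogen member's backwards add up to an exchange, whose energy is the methyl member's reaction energy less the hydrogen member's.

On going from B3LYP-D3(BJ)/def2-SVP to B3LYP-D3(BJ)/def2-TZVP the reaction energy of the hydrogen member shifts by +5.4 kcal/mol, the one of the methyl member by +6.1 kcal/mol; the difference was +2.6 kcal/mol and becomes +3.3 kcal/mol: a change of 0.7 kcal/mol.

From 84 reactions of this class 100 pairs were formed and counted: by size, reaction energies shift by 4.9 kcal/mol in the median and differences change by 0.6 kcal/mol; eight in ten differences change by no more than 1.0 kcal/mol; a lower member is named at B3LYP-D3(BJ)/def2-SVP in 82 pairs; at B3LYP-D3(BJ)/def2-TZVP that member stays lower in 77, gives way in none, and the call is too close in 5; the pairs counted for the class include this pair.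

If a pair is a new one of this class, the difference at B3LYP-D3(BJ)/def2-SVP is kept as the estimate at B3LYP-D3(BJ)/def2-TZVP, with 1.0 kcal/mol either way covering eight cases out of ten; in 77 of the 82 ranked pairs the lower member stays the same; single reaction energies are shifted at least twice as much, 4.9 kcal/mol against 0.6 kcal/mol in the median; the counts compare one setting with the other and give no verdict on either level.

This pair: a change of 0.7 kcal/mol in the difference, within the 1.0 kcal/mol that covers eight pairs in ten; at B3LYP-D3(BJ)/def2-SVP as at B3LYP-D3(BJ)/def2-TZVP, the lower reaction energy belongs to the hydrogen member.

How often such an estimate holds was counted on some computed cases of the class; for further cases it may hold less often.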